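`F[C:7]([CH:8]=[CH2:1])=[CH2:2].CC(=O)OC[CH:9]=[O:4]`

Fluorine sits on C7, an inner carbon of the diene, directly next to the methylene end C2. The other inner carbon, C8, carries a hydrogen and is joined to the second methylene end, C1. In the aldehyde, the carbonyl carbon C9 bears the acetoxymethyl group and one hydrogen, and its partner O4 carries no substituent. With labels on the reacting atoms, the step is `F[C:7]([CH:8]=[CH2:1])=[CH2:2].CC(=O)OC[CH:9]=[O:4]>>CC(=O)OC[C@H:9]1[CH2:2][C:7](F)=[CH:8][CH2:1][O:4]1`. The step drawn here, read from left to right, is a hetero-Diels-Alder reaction of a diene with a heterodienophile. Two new bonds are needed, C2-C9 and C1-O4, and they close a six-membered ring in the product, with O4 as its one ring heteroatom. C9-O4 drops to a single bond, as do C2-C7 and C8-C1, while C7-C8 rises to a double bond. Fluorine remains on C7 and the acetoxymethyl group remains on C9.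

At the saddle point the reacting atoms form a ring of six atoms, and the arrangement is endo, with acetoxymethyl as the reference group. That saddle point and the minima on both sides were optimised at B3LYP-D3(BJ)/def2-SVP, and the other two levels are single points on those geometries. How high is the barrier at each level? How large is the reaction energy at each one? And how far does each single point stand from the geometry's own level?

Unless something else is named, an energy here is an electronic energy at B3LYP-D3(BJ)/def2-SVP in the gas phase and a barrier is counted from the separated molecules. For the saddle point, the geometry's own level yields a barrier of 17.2 kcal/mol at B3LYP-D3(BJ)/def2-SVP in the gas phase, in electronic energy, above the separated molecules. The first single point returns a barrier of 21.7 kcal/mol at M06-2X/6-311+G(d,p)//B3LYP-D3(BJ)/def2-SVP in the gas phase, in electronic energy, above the separated molecules. The second single point delivers a barrier of 17.7 kcal/mol at PBE0-D3(BJ)/def2-TZVP//B3LYP-D3(BJ)/def2-SVP in the gas phase, in electronic energy, above the separated molecules.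

Next comes the ring product. Its minimum and those of the two reactants have a -28.5 kcal/mol reaction energy at B3LYP-D3(BJ)/def2-SVP in the gas phase, in electronic energy, between the separate, relaxed molecules of the two sides. The first single point on these minima yields a -29.0 kcal/mol reaction energy at M06-2X/6-311+G(d,p)//B3LYP-D3(BJ)/def2-SVP in the gas phase, in electronic energy, between the separate, relaxed molecules of the two sides. The second single point on them returns a -31.1 kcal/mol reaction energy at PBE0-D3(BJ)/def2-TZVP//B3LYP-D3(BJ)/def2-SVP in the gas phase, in electronic energy, between the separate, relaxed molecules of the two sides.

The barrier is now the number to set against the geometry's own level, taking the single points in the same order. For the first of them, in electronic energy in the gas phase, the change from B3LYP-D3(BJ)/def2-SVP to M06-2X/6-311+G(d,p)//B3LYP-D3(BJ)/def2-SVP raises the barrier, counted from the separated molecules, by 4.5 kcal/mol. For the second, in electronic energy in the gas phase, the change from B3LYP-D3(BJ)/def2-SVP to PBE0-D3(BJ)/def2-TZVP//B3LYP-D3(BJ)/def2-SVP moves the barrier, counted from the separated molecules, by 0.5 kcal/mol: the two values count as about the same.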